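I start with the drawing: `O=[S@:1](c1c(F)c(F)c(F)c(F)c1F)[O:3][CH2:8][C:2](Cl)=[CH2:7]>>O=[S:1](c1c(F)c(F)c(F)c(F)c1F)([CH2:7][C:2](Cl)=[CH2:8])=[O:3]`. S1 carries a pentafluorophenyl ring, a terminal oxygen and O3. O3 is joined to the methylene C8. C8 is joined to C2, and C2 bears the chlorine. C7 is the methylene end of the double bond on C2. As drawn, from left to right, this step is a [2,3] rearrangement of an allyl sulfinate to an allyl sulfone.

One convention now: the charges are IAO charges and the bond orders are of Wiberg's kind, in the IAO basis, at B3LYP-D3(BJ)/def2-SVP.

I list the changes as drawn. C7-S1 forms. C8-O3 breaks. C7-C2 drops to a single bond. C2-C8 rises to a double bond. O3-S1 rises to a double bond. The chain runs S1, O3, C8, C2, C7, and the new bond joins its two ends. So the reacting atoms form a ring of five atoms at the transition state.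

That leaves my questions. Is there an intermediate on the way? Which of the two bonds moves sooner? Where does the charge go? How high is the climb?

I take the path itself. The path runs in one stage. The saddle point has a single imaginary frequency of 332i cm-1. What moves in that mode? C8-O3 makes up 84% of the stretching of the two forming and breaking bonds in the imaginary mode.

Now the geometry. The saddle point shows lengths of 2.52 Å for C7-S1 and 2.06 Å for C8-O3 at the transition state. The breaking bond starts from a C8-O3 distance of 1.42 Å at the reactant end of the path. The new bond ends at a C7-S1 distance of 1.84 Å at the product end of the path.

How far has each bond come? C8-O3 has covered 62% of the way to its product bond order at the transition state, and C7-S1 has covered 30% of the way to its product bond order. I settle the sequence next: along the path C8-O3 changes before C7-S1. And where does the saddle point lie between the two ends? On average the two forming and breaking bonds stand at 46% of their change in bond order at the transition state, and the transition state is central.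

On to the charge, atom by atom. O3 carries -0.55 e on O3 at the reactant end of the path, and then -0.73 e on O3 at the transition state. S1 carries 1.28 e on S1 at the reactant end of the path, and then 1.47 e on S1 at the transition state.

Only the energies remain. Here is my convention for them: unless something else is named, an energy here is a free energy (low modes after Grimme, 1 M) at ωB97M-V/def2-TZVP on geometries from B3LYP-D3(BJ)/def2-SVP in the gas phase and a barrier is counted from the minimum at the reactant end of the path. The calculation gives a 35.6 kcal/mol barrier above the minimum at the reactant end of the path, in free energy (low modes after Grimme, 1 M) at ωB97M-V/def2-TZVP//B3LYP-D3(BJ)/def2-SVP in the gas phase. Where does the step end? It closes with a reaction energy of -9.4 kcal/mol between the minima at the two ends of the path, in free energy (low modes after Grimme, 1 M) at ωB97M-V/def2-TZVP//B3LYP-D3(BJ)/def2-SVP in the gas phase.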